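I start with what is drawn: `C/[C:1]([CH3:10])=[CH:8]/[N-:3][N+:2]#[C:7]c1ccco1>>C[C:1](=[CH2:10])/[CH:8]=[N:3]\[N:2]=[CH:7]\c1ccco1`. C7 bears a furan ring and is triple-bonded to N2, which carries the plus charge. N3 carries the minus charge and is bonded to N2 and C8. C8 is double-bonded to C1. C1 holds two methyl groups, and one of them is C10, with H10 on it.

Now I compare the two sides. H10 ends on C7, and that settles the drawn change: H10-C10 breaks and H10-C7 forms. C10-C1 rises to a double bond, C1-C8 drops to a single bond, and C8-N3 rises to a double bond. On the right, N2-C7 is drawn double.

The step drawn here, read from left to right, is a [1,6] shift of hydrogen from a methyl group, cis to the dipole on the far carbon of the vinyl group, to the nitrile carbon of an N-vinyl nitrile imine, giving an azine. This shift is one of two rival steps of this nitrile imine, and this calculation does not show it to beat the other, ring closure to a 4H-pyrazole.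

I fix the structures next. The saddle point and the minima on both sides were optimised at B3LYP-D3(BJ)/def2-SVP, and every other level is a single point on those structures. I have two open questions. How high is the saddle point? How far does its number differ from level to level?

Unless something else is named, an energy here is an electronic energy at B3LYP-D3(BJ)/def2-SVP in the gas phase and a barrier is counted from the reactant at its lowest located minimum.

I take the shifts first, one level at a time. Going from B3LYP-D3(BJ)/def2-SVP to B3LYP/6-31G(d)//B3LYP-D3(BJ)/def2-SVP, in electronic energy in the gas phase, raises the barrier, counted from the reactant at its lowest located minimum, by 2.0 kcal/mol. I go on to the next level. Going from B3LYP-D3(BJ)/def2-SVP to B3LYP-D3(BJ)/6-31G(d)//B3LYP-D3(BJ)/def2-SVP, in electronic energy in the gas phase, moves the barrier, counted from the reactant at its lowest located minimum, by 0.7 kcal/mol: the two values count as about the same. One level remains. Going from B3LYP-D3(BJ)/def2-SVP to ωB97X-D/def2-SVP//B3LYP-D3(BJ)/def2-SVP, in electronic energy in the gas phase, moves the barrier, counted from the reactant at its lowest located minimum, by 0.5 kcal/mol: the two values count as about the same.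

Now I write down the barriers themselves. Level after level on the same structures (the saddle point and the minima on both sides, from B3LYP-D3(BJ)/def2-SVP), the barrier in electronic energy above the reactant at its lowest located minimum in the gas phase reads 25.6 kcal/mol at B3LYP-D3(BJ)/def2-SVP, 27.6 kcal/mol at B3LYP/6-31G(d), 24.9 kcal/mol at B3LYP-D3(BJ)/6-31G(d) and 26.1 kcal/mol at ωB97X-D/def2-SVP.

The product side remains. What separates the azine `C=C(C)/C=N\N=C\c1ccco1` from the nitrile imine `CC(C)=C[N-][N+]#Cc1ccco1`? I begin with the level of the structures, where the calculation has a reaction energy that comes to -18.7 kcal/mol between the reactant and the product, each at its lowest located minimum, in electronic energy at B3LYP-D3(BJ)/def2-SVP in the gas phase. Next comes a reaction energy that comes to -18.8 kcal/mol between the reactant and the product, each at its lowest located minimum, in electronic energy at B3LYP/6-31G(d)//B3LYP-D3(BJ)/def2-SVP in the gas phase. Then comes a reaction energy that comes to -20.7 kcal/mol between the reactant and the product, each at its lowest located minimum, in electronic energy at B3LYP-D3(BJ)/6-31G(d)//B3LYP-D3(BJ)/def2-SVP in the gas phase. The remaining level brings a reaction energy that comes to -21.1 kcal/mol between the reactant and the product, each at its lowest located minimum, in electronic energy at ωB97X-D/def2-SVP//B3LYP-D3(BJ)/def2-SVP in the gas phase.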